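On seeing `C[C:4](=[CH2:8])[O:1][CH2:5][C:7]#[C:2]c1ccc(Cl)cc1>>C[C:4]([CH2:8][C:2](c1ccc(Cl)cc1)=[C:7]=[CH2:5])=[O:1]`, the forecaster thought of a single event with no intermediate. The step drawn here, read from left to right, is a propargyl Claisen-type [3,3]-sigmatropic rearrangement to an allene.

What does the drawing itself settle? O1 is bonded to C4 and to C5. C4 carries a methyl group and a double bond to the methylene end C8. C5 is a methylene joined to C7, and C7 is triple-bonded to C2, which bears the chlorophenyl ring. The chain thus runs C8, C4, O1, C5, C7, C2, and its two ends are the atoms that must meet. C8-C2 forms and O1-C5 breaks. C4-O1 rises to a double bond, C8-C4 drops to a single bond, and C5-C7 rises to a double bond, while the triple bond C7-C2 drops to a double bond. The six atoms of the chain form a ring at the transition state.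

What can be said about the energy with nothing but this? The forecaster reasoned that conversion of the enol ether into a carbonyl should drive the step and outweigh the cost of the allene. The forecaster judged that the methyl group on C4 should lower the barrier a little. The forecaster thought the chlorophenyl ring on C2 should help a little too. It reasoned that the alkyne must begin to bend, so the barrier should sit a little above that of the all-alkene analogue. The forecaster guessed one figure for the barrier from these effects.

And the geometry? The forecaster pictured the forming carbon-carbon bond as long and loose. It reasoned that the breaking carbon-oxygen bond should already be well stretched. The forecaster guessed one length for each bond. The forecaster argued that a strongly exothermic step with substantial reorganisation should have a transition state neither clearly early nor clearly late. The forecaster concluded that the transition state should be central.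

Now the calculation. What has to be known before any height means anything? The shape of the path. Along the path the bonds change in one stage, and the saddle point between the ends carries a single imaginary frequency of 506i cm-1.

A height needs a stated convention: energies are given in electronic energy at ωB97M-V/def2-TZVP//B3LYP-D3(BJ)/def2-SVP in the gas phase and a barrier is counted from the minimum at the reactant end of the path, unless something else is named. What separates the two ends of the path in energy? The calculation puts the step at a reaction energy of -24.1 kcal/mol between the minima at the two ends of the path, in electronic energy at ωB97M-V/def2-TZVP//B3LYP-D3(BJ)/def2-SVP in the gas phase. And how high is the climb? It comes out as a barrier of 30.1 kcal/mol above the minimum at the reactant end of the path, in electronic energy at ωB97M-V/def2-TZVP//B3LYP-D3(BJ)/def2-SVP in the gas phase. The blind forecast of 30.0 kcal/mol for the barrier in electronic energy above the minimum at the reactant end of the path at ωB97M-V/def2-TZVP//B3LYP-D3(BJ)/def2-SVP in the gas phase proved 0.1 kcal/mol too low, which counts as a hit.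

Next, the two drawn bonds. For the carbon-carbon bond, the optimised structures have C8-C2 at 1.52 Å at the product end of the path and C8-C2 at 2.24 Å at the transition state. The forecast of 2.25 Å for C8-C2 proved 0.01 Å too long, which counts as a hit. The carbon-oxygen bond that breaks offers O1-C5 at 1.42 Å at the reactant end of the path and O1-C5 at 1.85 Å at the transition state. The forecast of 1.95 Å for O1-C5 proved 0.10 Å too long, which counts as a hit.

How far has the bonding itself moved at the saddle point? For that a definition is needed: by bond order is meant the Wiberg bond order in the IAO basis, by charge the IAO charge, at B3LYP-D3(BJ)/def2-SVP. The two drawn bonds stand at a bond order of 0.32 for C8-C2 at the transition state and a bond order of 0.48 for O1-C5. The neighbours in the ring show a bond order of 1.34 for C4-O1 and a bond order of 1.40 for C5-C7. Alongside stand a bond order of 1.48 for C8-C4 and a bond order of 2.33 for C7-C2.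

Has charge moved on the atoms of the breaking bond? The oxygen shows a charge of -0.34 e on O1 at the reactant end of the path beside a charge of -0.41 e on O1 at the transition state. Its carbon partner shows a charge of -0.05 e on C5 at the reactant end of the path beside a charge of -0.13 e on C5 at the transition state.

What share of the change is done? C8-C2 has covered 32% of the way to its product bond order, and O1-C5 has covered 49% of the way to its product bond order. The two forming and breaking bonds have made 41% of their change in bond order on average. One further measure is the motion across the saddle point. C8-C2 makes up 42% of the stretching of the two forming and breaking bonds in the imaginary mode, and O1-C5 makes up 58% of the stretching of the two forming and breaking bonds in the imaginary mode.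

There remains the position of the transition state on the path. The blind forecast that the transition state would be central holds: the transition state is central.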